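Look at the two molecules as drawn before you think about any energy. The first partner is `C=[C:3]=[N:1][CH:5](C)N`. Its carbon C5 carries a methyl group, an amino group and the hydrogen H5, and it is joined to N1. N1 is double-bonded to C3, and C3 is double-bonded again to a terminal methylene group. The second partner is `N=[C:8]=[NH:6]`: one carbon, C8, held between two nitrogen atoms by double bonds, N6 being one of them. The product is `[H]/N=[C:8](\[C:3](=C)/[N:1]=[C:5](\C)N)[NH2:6]`.

What has to happen? C8-C3 forms and N6-H5 forms, while C5-H5 breaks. In the drawing C5-N1 rises to a double bond, and both C3-N1 and C8-N6 drop to single bonds. The methylene group on C3 stays as it is. The reacting atoms H5, C5, N1, C3, C8 and N6 form a ring of six atoms at the transition state.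

How would you stage these changes from the structures alone? The forecaster reasoned that the amino group and N1 on C5 make H5 hydride-like. It thought that positive character left on C5 would be absorbed by these two neighbours. The forecaster judged C8 to be electrophilic and C3 to be no natural nucleophile, so that the carbon-carbon bond could not open the sequence. The hydrogen was expected to move to N6 ahead of that bond, which should close only past the top of the path. One would then expect a path with two stages over one saddle point. The forecaster argued that so delayed a heavy-atom bond should make the transition state late. For the height it expected a price for reorganising two cumulated systems.

Now follow the path. Two conventions come beforehand: energies are given in electronic energy at B3LYP-D3(BJ)/def2-SVP in the gas phase, unless something else is named, and a barrier is counted from the complex of the two partners. Also, bond orders are Wiberg bond orders in the IAO basis and charges are IAO charges.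

Where is the hydrogen at the top, and where do the two carbon atoms stand? Here is the summit: 49% into the stretch of the path in which the bonds change, the electronic energy at B3LYP-D3(BJ)/def2-SVP in the gas phase stands at 40.6 kcal/mol above the complex of the two partners; C8-C3 is 2.23 Å long (bond order 0.28), N6-H5 is 1.34 Å long (0.42), C5-H5 is 1.32 Å long (0.46). As for its location, the blind forecast that the transition state would be late does not hold: judged by how far the bond changes have come, the transition state is central.

How high is that? The climb comes out as a 40.6 kcal/mol barrier in electronic energy above the complex of the two partners at B3LYP-D3(BJ)/def2-SVP in the gas phase. On the same geometries, the second method gives a 50.4 kcal/mol barrier in electronic energy above the complex of the two partners at ωB97M-V/def2-TZVP//B3LYP-D3(BJ)/def2-SVP in the gas phase. On the height, the blind forecast of 32.0 kcal/mol for the barrier in electronic energy above the complex of the two partners at B3LYP-D3(BJ)/def2-SVP in the gas phase was 8.6 kcal/mol too low.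

Next, go to the product end and look at the same three bonds again, with an eye on the carbon-carbon distance. There, 98% into the stretch of the path in which the bonds change, the electronic energy at B3LYP-D3(BJ)/def2-SVP in the gas phase stands at 17.1 kcal/mol below the complex of the two partners; C8-C3 is 1.72 Å long (bond order 0.86), N6-H5 is 1.01 Å long (0.89), C5-H5 is 1.94 Å long (0.03).

Do the bonds change one after the other? The blind forecast that N6-H5 would change before C8-C3 along the path has the numbers leaning in its favour: they put N6-H5 ahead at the summit, though not by enough on every measure for a firm call.

That leaves the form of the path as a whole: the forecast that the path would run in two stages does not hold: the path has a single stage.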